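Notes to self on `COc1cc[n:7]cc1.CC[C@H:4](C)[Cl:6]>>CC[C@@H:4](C)[n+:7]1ccc(OC)cc1.[Cl-:6]`.

The forecaster reasoned from the start that the methoxy group on the ring should make N7 a good nucleophile. It argued that the same group should also favour the ring cation that forms.

Before going on, here is what the drawing itself holds. The left molecule is a six-membered ring with one nitrogen and a methoxy group on the carbon opposite that nitrogen. The other molecule has a carbon, C4, that carries a chlorine, a methyl group, an ethyl group and a hydrogen. On the right side the ring nitrogen carries a positive charge, and the chlorine stands alone as chloride. The new bond is N7-C4, and C4-Cl6 is lost.

As drawn, from left to right, this step is a Menshutkin-type alkylation of an azine at nitrogen by an alkyl halide.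

Partner A is `COc1cc[n:7]cc1`, which bears N7, and partner B is `CC[C@H:4](C)[Cl:6]`, which bears C4 and Cl6.

Back to the forecast. The forecaster judged partner B a sluggish electrophile. It reasoned that the ethyl and methyl groups on C4 would make the backside approach harder. It also reasoned that chloride would be only a moderate leaving group. The forecaster inferred one figure for the barrier from these two sides.

The shape of the saddle point was the next thing to settle. The forecaster reasoned that C4-Cl6 would have to stretch before the lone pair on N7 could engage strongly enough. It thought that the medium would stabilise the developing charges only once separation was under way. The forecaster guessed a length for each of the two bonds, with C4-Cl6 stretched and N7-C4 still long. It judged the development of charge to be the hard part. The forecaster concluded that the transition state would be late.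

Now the calculation. Unless something else is named, an energy here is a free energy (harmonic, 1 M) at B3LYP-D3(BJ)/ma-def2-SVP (with p functions on hydrogen) in a conductor-like polarizable continuum model of acetonitrile, and a barrier is counted from the separated molecules; the geometries were optimised in that medium too. Start with the overall form of the profile. The path runs in one stage. Across the whole step the calculation places a -17.8 kcal/mol reaction energy in free energy (harmonic, 1 M) between the separate, relaxed molecules of the two sides at B3LYP-D3(BJ)/ma-def2-SVP (with p functions on hydrogen) in a conductor-like polarizable continuum model of acetonitrile.

Then the orbitals of the two molecules. Partner A brings the HOMO of partner A at -7.1 eV at B3LYP-D3(BJ)/ma-def2-SVP (with p functions on hydrogen). It also brings the LUMO of partner A at -0.9 eV at B3LYP-D3(BJ)/ma-def2-SVP (with p functions on hydrogen). Partner B has the HOMO of partner B at -8.2 eV at B3LYP-D3(BJ)/ma-def2-SVP (with p functions on hydrogen), along with the LUMO of partner B at 0.1 eV at B3LYP-D3(BJ)/ma-def2-SVP (with p functions on hydrogen). The gap from the HOMO of partner A to the LUMO of partner B at B3LYP-D3(BJ)/ma-def2-SVP (with p functions on hydrogen), 7.2 eV, and the gap from the HOMO of partner B to the LUMO of partner A at B3LYP-D3(BJ)/ma-def2-SVP (with p functions on hydrogen), 7.4 eV, are about the same.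

What does it cost to reach the saddle point? The first answer comes in electronic energy, split over the two molecules and their contact. The 0.2 kcal/mol of electronic energy to distort partner A, the 19.6 kcal/mol of electronic energy to distort partner B and the electronic interaction energy of -8.3 kcal/mol between them add up to the barrier of 11.5 kcal/mol in electronic energy above the separated molecules at B3LYP-D3(BJ)/ma-def2-SVP (with p functions on hydrogen) in a conductor-like polarizable continuum model of acetonitrile. Then the effect of the medium on that barrier: going from the gas phase to a conductor-like polarizable continuum model of acetonitrile at B3LYP-D3(BJ)/ma-def2-SVP (with p functions on hydrogen), both on the geometries optimised in a conductor-like polarizable continuum model of acetonitrile, in electronic energy, lowers the barrier, counted from the separated molecules, by 8.1 kcal/mol.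

How high is the climb as a free energy? Three other functionals were applied to the same geometries. The first of them returns a 29.4 kcal/mol barrier in free energy (harmonic, 1 M) above the separated molecules at M06-2X/def2-TZVP//B3LYP-D3(BJ)/ma-def2-SVP (with p functions on hydrogen) in a conductor-like polarizable continuum model of acetonitrile. The second returns a 27.3 kcal/mol barrier in free energy (harmonic, 1 M) above the separated molecules at PBE0-D3(BJ)/def2-TZVP//B3LYP-D3(BJ)/ma-def2-SVP (with p functions on hydrogen) in a conductor-like polarizable continuum model of acetonitrile. The third returns a 27.9 kcal/mol barrier in free energy (harmonic, 1 M) above the separated molecules at ωB97M-V/def2-TZVP//B3LYP-D3(BJ)/ma-def2-SVP (with p functions on hydrogen) in a conductor-like polarizable continuum model of acetonitrile. The functional of the geometries themselves comes at the end of this series, with a 20.0 kcal/mol barrier in free energy (harmonic, 1 M) above the separated molecules at B3LYP-D3(BJ)/ma-def2-SVP (with p functions on hydrogen) in a conductor-like polarizable continuum model of acetonitrile. The blind forecast of 28.0 kcal/mol for the barrier in free energy (harmonic, 1 M) above the separated molecules at B3LYP-D3(BJ)/ma-def2-SVP (with p functions on hydrogen) in a conductor-like polarizable continuum model of acetonitrile lies 8.0 kcal/mol over the calculated value.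

Now the geometry, beginning with the bond that breaks. The optimised structures have C4-Cl6 measuring 1.87 Å at the reactant end of the path and C4-Cl6 measuring 2.47 Å at the transition state. The forecast of 2.40 Å for C4-Cl6 is 0.07 Å shorter than the calculated value and counts as a hit.

Next comes the bond that forms. The optimised structure has N7-C4 measuring 2.38 Å. The forecast of 2.10 Å for N7-C4 is 0.28 Å shorter than the calculated value. The path ends with N7-C4 measuring 1.50 Å at the product end of the path.

Charges and bond orders are what remain. The bond orders are of Wiberg's kind, in the IAO basis and the charges are IAO charges. The chlorine comes first, with -0.22 e on Cl6 at the reactant end of the path and then -0.70 e on Cl6 at the transition state. For the nitrogen the pair is -0.36 e on N7 at the reactant end of the path and -0.26 e on N7 at the transition state. The carbon between them has -0.03 e on C4 at the reactant end of the path and then 0.14 e on C4 at the transition state.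

The two reacting bonds appear in the optimised structure as N7-C4 with a bond order of 0.21 and C4-Cl6 with a bond order of 0.38. How far has each one come? N7-C4 has covered 22% of the way to its product bond order. Beside it, C4-Cl6 has covered 58% of the way to its product bond order. The two forming and breaking bonds have made 40% of their change in bond order on average. The calculation also assigns a synchronicity of 0.56 at the transition state. The blind forecast that the transition state would be late does not hold: the saddle point is central. For steps of this kind the more reliable ωB97M-V/def2-TZVP puts the reaction energy about 10 kcal/mol higher than B3LYP-D3(BJ)/ma-def2-SVP does, which would make it about -8 kcal/mol in free energy for this step.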